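Question: for the transfer of two hydrogen atoms from `C[CH2:4][CH2:8]N` to `[CH2:3]=[CH2:5]`, how does the computed barrier differ from one level of theory to another when the geometries are kept?

The ring in which the bonds change has six atoms at the saddle point: C3, C5, H8, C8, C4 and H4. The labelled reaction is `[CH2:3]=[CH2:5].C[CH2:4][CH2:8]N>>[CH3:5][CH3:3].C/[CH:4]=[CH:8]/N`. In the amine `C[CH2:4][CH2:8]N`, C8 bears the amino group and H8, and its neighbour C4 bears the methyl group and H4. In the alkene `[CH2:3]=[CH2:5]`, C3 and C5 are joined by a double bond. Reading round the ring, H8 passes from C8 to C5 and H4 passes from C4 to C3. Two bonds break, C8-H8 and C4-H4. Two bonds form, C5-H8 and C3-H4. Between the two carbon atoms that give up hydrogen, C8-C4 rises to a double bond. In the alkene, C5-C3 drops to a single bond. The products are `CC` and `C/C=C/N`.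

The saddle point and the minima on both sides were optimised once, and every other level is a single point on those structures. For the energies, the level is B3LYP-D3(BJ)/def2-SVP in the gas phase and the energies are given in electronic energy, unless something else is named; a barrier is counted from the separated molecules.

What does each change of level do to the barrier, and by how much? The levels are taken by name, beginning with the one that keeps the basis set of the optimisation. For that one, in electronic energy in the gas phase, the change from B3LYP-D3(BJ)/def2-SVP to B3LYP/def2-SVP//B3LYP-D3(BJ)/def2-SVP raises the barrier, counted from the separated molecules, by 4.5 kcal/mol. Next, in electronic energy in the gas phase, the change from B3LYP-D3(BJ)/def2-SVP to M06-2X/def2-TZVP//B3LYP-D3(BJ)/def2-SVP raises the barrier, counted from the separated molecules, by 8.2 kcal/mol. Finally, in electronic energy in the gas phase, the change from B3LYP-D3(BJ)/def2-SVP to ωB97M-V/def2-TZVP//B3LYP-D3(BJ)/def2-SVP raises the barrier, counted from the separated molecules, by 9.2 kcal/mol.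

How high, then, is the barrier itself at each level? In the calculation, keeping the structures of the saddle point and of the minima on both sides as B3LYP-D3(BJ)/def2-SVP gave them, the barrier in electronic energy above the separated molecules in the gas phase is 39.3 kcal/mol at B3LYP-D3(BJ)/def2-SVP, 43.8 kcal/mol at B3LYP/def2-SVP, 47.5 kcal/mol at M06-2X/def2-TZVP and 48.5 kcal/mol at ωB97M-V/def2-TZVP.

What does the reaction as a whole give back in energy? At the level of the optimisation the calculation finds a reaction energy of -12.0 kcal/mol in electronic energy between the separate, relaxed molecules of the two sides at B3LYP-D3(BJ)/def2-SVP in the gas phase. The single point with the same basis set yields a reaction energy of -12.5 kcal/mol in electronic energy between the separate, relaxed molecules of the two sides at B3LYP/def2-SVP//B3LYP-D3(BJ)/def2-SVP in the gas phase. Then comes a reaction energy of -9.7 kcal/mol in electronic energy between the separate, relaxed molecules of the two sides at M06-2X/def2-TZVP//B3LYP-D3(BJ)/def2-SVP in the gas phase. The remaining single point has a reaction energy of -9.2 kcal/mol in electronic energy between the separate, relaxed molecules of the two sides at ωB97M-V/def2-TZVP//B3LYP-D3(BJ)/def2-SVP in the gas phase.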